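A: On seeing the structures, the forecaster thought of a methyl group shifting from one end of a three-carbon unit to the other. The reactant is `C=[C:1]([CH3:4])/[C:5](O)=[C:2](/N)O` and the product is `C=C=C(O)[C@@](C)(N)O`.

B: Read the bonds off the drawing for me.

A: C4 is the methyl carbon. In the reactant it is bonded to C1, in the product to C2. C4-C1 breaks and C4-C2 forms. C5 sits between C1 and C2, so the reacting atoms make a ring of four. C5-C1 rises to a double bond, and C5-C2 drops to a single bond. In the product C2 carries the amino group, a hydroxyl group and the methyl group.

B: What did the forecaster make of the cost?

A: The forecaster reasoned that the migrating methyl group would have to bridge both carbons with one lobe while both partners rehybridise. It expected poor overlap throughout, and it expected a barrier above those of ordinary pericyclic steps. The forecaster argued that the amino and hydroxyl groups should support the three-carbon fragment while the methyl group is partly detached. It thought that these groups would keep the barrier below that of a bare hydrocarbon.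

B: And the look of the saddle point?

A: The forecaster judged that the product would not be strongly stabilised against the reactant. It therefore expected a central transition state, and it expected both bonds to the methyl carbon to be long. The forecaster thought the breaking bond would be slightly the shorter of the two, since the methyl carbon would leave a trigonal centre and arrive at one that should pyramidalise.

B: Now the geometry from the calculation.

A: The calculation gives C4-C2 at 2.30 Å and C4-C1 at 2.13 Å at the transition state.

B: How is the bonding shared out there?

A: A word on definitions: charges are IAO charges and bond orders are Wiberg bond orders in the IAO basis, at B3LYP-D3(BJ)/def2-SVP on the data set's geometries. The calculation gives C4-C2 with a bond order of 0.34 at the transition state and C4-C1 with a bond order of 0.46. For the two bonds of the backbone it gives C5-C1 with a bond order of 1.57 and C5-C2 with a bond order of 1.12. On the average of the methyl bonds: the two forming and breaking bonds have made 44% of their change in bond order on average.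

B: Where does the charge sit?

A: The calculation puts a charge of -0.48 e on C4 and a charge of 0.34 e on C2.

B: Then the energies. What is the convention?

A: The convention is this: unless something else is named, an energy here is an electronic energy at B3LYP-D3/TZVP in the gas phase, and a barrier is counted from the reactant as the data set optimised it on its own. Bond orders and charges are ours, at B3LYP-D3(BJ)/def2-SVP on the geometries of the RGD1 data set; the energies are that set's own, at B3LYP-D3/TZVP; the set assigned the saddle point to this reaction with a trained classifier, and it reports no path followed from it at a DFT level.

B: How high is the climb?

A: The calculation gives a barrier of 94.2 kcal/mol in electronic energy at B3LYP-D3/TZVP in the gas phase (above the reactant as the data set optimised it on its own).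

B: And between the two sides?

A: It gives a reaction energy of 16.7 kcal/mol in electronic energy at B3LYP-D3/TZVP in the gas phase (between the molecules of the two sides, each as the data set optimised it on its own). For the way back it gives a 77.5 kcal/mol reverse barrier in electronic energy at B3LYP-D3/TZVP in the gas phase (above the product as the data set optimised it on its own).

B: Take the items one at a time. The forming bond?

A: On C4-C2: the blind forecast of 2.15 Å for C4-C2 at the transition state was 0.15 Å too short, which counts as a hit.

B: The breaking bond?

A: On C4-C1: the forecast of 2.05 Å for C4-C1 was 0.08 Å too short, which counts as a hit.

B: The position of the saddle point?

A: On that item: the blind forecast that the transition state would be central holds: this is a central transition state.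

B: And the height?

A: On the barrier: the blind forecast of 58.0 kcal/mol for the barrier in electronic energy at B3LYP-D3/TZVP in the gas phase (above the reactant as the data set optimised it on its own) was 36.2 kcal/mol too low.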